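The reacting atoms of `C[C@H](CC#N)[c:7]1[n:1][s:9][c:5](=O)[o:2]1` all lie in one five-membered ring, and C7 is the ring atom that carries the carbon side chain: a stereogenic carbon bearing a methyl group, a hydrogen and a methylene group that ends in a cyano group. C5, the other ring carbon, bears a carbonyl oxygen and stands between S9 and O2. Read around the ring, the atoms run C7, N1, S9, C5, O2, with a drawn double bond joining C7 and N1. C7 thus has three neighbours in the reactant: N1, O2 and the side-chain carbon. The reaction as drawn is `C[C@H](CC#N)[c:7]1[n:1][s:9][c:5](=O)[o:2]1>>C[C@H](CC#N)[C:7]#[N+:1][S-:9].O=[C:5]=[O:2]`. As drawn, from left to right, this step is a loss of carbon dioxide from a 1,3,4-oxathiazol-2-one to a nitrile sulfide. Two ring bonds break, C7-O2 and S9-C5. These two cuts divide the ring into a fragment of three atoms, C7, N1 and S9, and a fragment of two, C5 and O2. The carbonyl oxygen stays on C5, and C5-O2 rises to a double bond, so that C5 ends up with two double bonds to oxygen in `O=[C:5]=[O:2]`. The other product is `C[C@H](CC#N)[C:7]#[N+:1][S-:9]`, in which C7 and N1 are joined by a triple bond, N1 bears a formal positive charge and S9, now a terminal atom, bears a formal negative charge. The nitrogen-sulfur bond stays in place. The side chain is drawn alike on both sides, with its stereogenic carbon and its cyano group outside the bonds that change. On geometries from B3LYP-D3(BJ)/def2-SVP throughout: electronic energies in the gas phase, with barriers from the reactant at its lowest located minimum. This step's barrier reads 34.4 kcal/mol at B3LYP-D3(BJ)/def2-SVP and 41.2 kcal/mol at ωB97M-V/def2-TZVP, a move by +6.8 kcal/mol. In its class, 97 steps computed alike, the same change comes to +7.5 kcal/mol in the median and to between +6.5 kcal/mol and +8.0 kcal/mol in eight of ten: this step lies inside that span. The barrier at B3LYP-D3(BJ)/def2-SVP with the class's median added came within 1.0 kcal/mol of the barrier at ωB97M-V/def2-TZVP in eight of ten or more of these steps: allow for as much on a next step of the class. Held against this step: the sum, 41.9 kcal/mol, lies 0.7 kcal/mol from the barrier at ωB97M-V/def2-TZVP, 41.2 kcal/mol: inside the allowance.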